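Let us start from the bonds in `Br[C:1]([CH:6]=[CH2:7])=[CH2:2].c1cncc(C[CH:3]=[O:4])c1>>Br[C:1]1=[CH:6][CH2:7][O:4][C@H:3](Cc2cccnc2)[CH2:2]1`: two have to be made, C2-C3 and C7-O4, and none breaks outright. In the same step C3-O4 drops to a single bond, C2-C1 drops to a single bond, C6-C7 drops to a single bond, and C1-C6 rises to a double bond. C3 and O4 belong to the aldehyde `[O:4]=[CH:3]Cc1cccnc1`, and this partner stays the same in both reactions. The change lies on the other partner: we go from `[CH2:7]=[CH:6][C:1](=[CH2:2])Br`, the bromo member, to `[CH2:7]=[CH:6][C:1](=[CH2:2])OC`, the methoxy member. The group sits on C1. C1 gains neither new bond, yet it stands right next to C2, one end of C2-C3, and C6 stands between it and C7, one end of C7-O4.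

What does this one change do? How high is the barrier in each member, what does each transition state look like, and where does the step end?

We take the height of the barrier now. Here the level is ωB97M-V/def2-TZVP//B3LYP-D3(BJ)/def2-SVP in the gas phase, energies are told in electronic energy and a barrier is measured from the separated molecules, save where something else is named. The members are compared by their exo transition states, and the endo ones are left out. In the calculation, from the bromo member to the methoxy member the barrier in electronic energy above the separated molecules at ωB97M-V/def2-TZVP//B3LYP-D3(BJ)/def2-SVP in the gas phase goes down by 1.5 kcal/mol, from 23.2 kcal/mol to 21.7 kcal/mol.

Now the transition states, one bond at a time. C2 is bonded to C1, the atom that carries the group. We look at C2-C3 now, and a word on our measure is needed here: the bond orders are of Wiberg's kind, in the IAO basis, at B3LYP-D3(BJ)/def2-SVP. In the optimised structures, the share of its change in bond order that C2-C3 has made at the transition state of the bromo member, 49%, is smaller than that at the transition state of the methoxy member, 57%.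

Then we go to the other end of the ring, to C7-O4. For this bond, the share of its change in bond order that C7-O4 has made at the transition state of the methoxy member, 26%, is smaller than that at the transition state of the bromo member, 33%.

Which bond has come further inside each member? Taking the members one by one, C2-C3 is further along than C7-O4 at the transition state of the bromo member, and C2-C3 is further along than C7-O4 at the transition state of the methoxy member.

What about the two forming bonds as a pair? The mean share of their change in bond order that the two forming bonds have made at the transition state of the bromo member, 41%, and that at the transition state of the methoxy member, 41%, are about the same.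

And how evenly do they change? The synchronicity at the transition state of the bromo member, 0.81, is larger than that at the transition state of the methoxy member, 0.63.

Where on the path does each saddle point stand? The transition state is central in both members.

Now the end of the step. Each product holds a ring of six atoms, `BrC1=CCO[C@H](Cc2cccnc2)C1` for one member and `COC1=CCO[C@@H](Cc2cccnc2)C1` for the other. Between the two sides of the step, the reaction energy in electronic energy between the separate, relaxed molecules of the two sides at ωB97M-V/def2-TZVP//B3LYP-D3(BJ)/def2-SVP in the gas phase for the bromo member, -30.2 kcal/mol, and that for the methoxy member, -29.7 kcal/mol, are about the same.

We set a second pair of barriers beside the first: the barrier in electronic energy above the separated molecules at B3LYP-D3(BJ)/def2-SVP in the gas phase for the bromo member, 17.3 kcal/mol, is higher than that for the methoxy member, 16.1 kcal/mol.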